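I start with the drawing: `C[c:4]1[n:7][n:3][cH:11][n:8][n:1]1.C[CH:9]=[CH2:6]>>C[C@:4]12[N:7]=[N:3][C@H:11]([N:8]=[N:1]1)[CH2:6][C@@H:9]2C`. The ring has six atoms, four of them nitrogen. On that ring, C4 carries a methyl group and C11 carries a hydrogen. On the alkene, C9 carries a methyl group and C6 is a bare methylene end. Two bonds form: C4-C9 and C11-C6. Now the second partner: `N#CC[CH:9]=[CH2:6]`. Here C9 carries a cyanomethyl group in place of the methyl group. That is the one change. It sits directly on C9, an atom that gains a bond. A methylene stands between C9 and the cyano group.

What should that do to the barrier? The forecaster reasoned that the decisive interaction ran from the filled orbital of the alkene into the empty orbital of the ring. It reasoned that a methyl group would release electron density mildly into the double bond. The forecaster expected the cyano group to pull density out of that bond through the methylene. That pull should weaken the key interaction. The forecaster expected the methylene to damp the pull. The forecaster concluded that the methyl member would have the lower barrier, and it guessed a definite figure for the gap.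

Unless something else is named, an energy here is an electronic energy at ωB97M-V/def2-TZVP on geometries from B3LYP-D3(BJ)/def2-SVP in the gas phase, and a barrier is counted from the separated molecules. The blind forecast that the methyl member would have the lower barrier holds: the barrier in electronic energy above the separated molecules at ωB97M-V/def2-TZVP//B3LYP-D3(BJ)/def2-SVP in the gas phase for the methyl member, 13.7 kcal/mol, is lower than that for the cyanomethyl member, 15.6 kcal/mol. On the size of the gap, the blind forecast of 1.5 kcal/mol for the gap by which the methyl member would lie below the other, both barriers taken in electronic energy above the separated molecules at ωB97M-V/def2-TZVP//B3LYP-D3(BJ)/def2-SVP in the gas phase, came out 0.4 kcal/mol too small, which counts as a hit. I write the difference down and commit to it: the barrier in electronic energy above the separated molecules at ωB97M-V/def2-TZVP//B3LYP-D3(BJ)/def2-SVP in the gas phase of the cyanomethyl member lies 1.9 kcal/mol above that of the methyl member.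

Now the transition states. The bond orders are of Wiberg's kind, in the IAO basis and the charges are IAO charges, at B3LYP-D3(BJ)/def2-SVP. I ask about C4-C9, the bond that ends on the carbon bearing the group. Then I ask about C11-C6, at the other end of the alkene. What charges sit on C4, C11, C9 and C6? The two members are about the same in the share of its change in bond order that C4-C9 has made, the share of its change in bond order that C11-C6 has made, the charge on C4, the charge on C11, the charge on C9 and the charge on C6, all at the transition state. Where on the path do the saddle points stand? The transition state is early in both members.

Where does the step end? In the drawn product, N1-N8 and N7-N3 each rise to a double bond, and C9-C6 drops to a single bond. The reaction energy in electronic energy between the separate, relaxed molecules of the two sides at ωB97M-V/def2-TZVP//B3LYP-D3(BJ)/def2-SVP in the gas phase for the methyl member, -25.9 kcal/mol, and that for the cyanomethyl member, -25.3 kcal/mol, are about the same. I close with the two barriers once again: the barrier in electronic energy above the separated molecules at B3LYP-D3(BJ)/def2-SVP in the gas phase for the methyl member, 9.7 kcal/mol, is lower than that for the cyanomethyl member, 11.4 kcal/mol.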